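Question: from the reactant `[H]/N=[C:9](\C)[C:5](=O)/[C:2](C)=[CH:1]/O`, which of two rearrangements that both cut C5-C9 has the lower computed barrier, and what sets their transition states apart?

The drawn reactant gives the groups around the reacting atoms. C9 is the imine carbon; it bears a methyl group and is doubly bonded to nitrogen. C5 is the ketone carbon and sits between C9 and C2. C2 bears a methyl group and is doubly bonded to C1, which bears a hydroxyl group and one hydrogen.

Both channels break C5-C9, and in both the reacting atoms form a ring of four atoms at the transition state. Channel 2 is `[H]/N=[C:9](\C)[C:5](=O)/[C:2](C)=[CH:1]/O>>[H]/N=[C:9](\C)[C:2]1(C)[C:5](=O)[CH:1]1O`. Here C9-C2 forms and C5-C1 forms, so C1, C2 and C5 make a three-membered ring in the product, with the ketone oxygen kept on C5. C2-C1 drops to a single bond. Channel 1 is `[H]/N=[C:9](\C)[C:5](=O)/[C:2](C)=[CH:1]/O>>[H]/N=[C:9](\C)[C@H:1](O)[C:2](C)=[C:5]=O`. Here C9-C1 forms, C2-C1 drops to a single bond, and C5-C2 rises to a double bond, so that C5 in the product is doubly bonded both to C2 and to oxygen.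

The forecaster reasoned that the shift of the imine carbon to the hydroxyl-bearing carbon would have a polarised transition state, helped by the nitrogen lone pair and by the push of the enol oxygen. It reasoned that the product of that shift would be reasonably stable and, mistakenly, that this product would keep its conjugation; in fact the saturated C1 separates the imine from the ketene. For the other channel the forecaster argued that the closing of the small ring would cost energy at the transition state, and that the bridging arrangement would leave scant room for such conjugation. The forecaster expected that channel 1 would have the lower barrier.

On conventions for bonds and charges, the bond orders are of Wiberg's kind, in the IAO basis and the charges are IAO charges, at B3LYP-D3(BJ)/def2-SVP on the data set's geometries. In channel 2 the calculation gives three shares of change: C5-C1 has made 68% of its change in bond order at the transition state of channel 2, C9-C2 has made 29% of its change in bond order, and C5-C9 has made 61% of its change in bond order. On the two forming bonds, at the transition state of channel 2, C9-C2 is less advanced than C5-C1. On the migrating carbon's two bonds, at the transition state of channel 2, C5-C9 is further along than C9-C2. In channel 1 the calculation gives that C9-C1 has made 38% of its change in bond order at the transition state of channel 1, and C5-C9 has made 52% of its change in bond order. On position, the transition state is central in both channels.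

Now the energies: energies are given in electronic energy at B3LYP-D3/TZVP in the gas phase, unless something else is named, and a barrier is counted from the reactant as the data set optimised it on its own. The energies are the RGD1 data set's own, at B3LYP-D3/TZVP; the set assigned each saddle point to its reaction with a trained classifier and reports no path followed from any of them at a DFT level; bond orders and charges are ours, at B3LYP-D3(BJ)/def2-SVP on the data set's geometries. On which barrier stands where, the blind forecast that channel 1 would have the lower barrier holds: the barrier in electronic energy at B3LYP-D3/TZVP in the gas phase (above the reactant as the data set optimised it on its own) on channel 2, 94.9 kcal/mol, is higher than that on channel 1, 66.5 kcal/mol. By the calculation, the barrier in electronic energy at B3LYP-D3/TZVP in the gas phase (above the reactant as the data set optimised it on its own) of channel 2 lies 28.4 kcal/mol above that of channel 1. Accordingly, channel 1 is favoured over channel 2, of the channels that the data set holds from this reactant. On the size of the gap, the blind forecast of 10.0 kcal/mol for the gap by which channel 1 would lie below the other, both barriers taken in electronic energy at B3LYP-D3/TZVP in the gas phase (above the reactant as the data set optimised it on its own), came out 18.4 kcal/mol too small. For the two product sides the calculation gives that the reaction energy in electronic energy at B3LYP-D3/TZVP in the gas phase (between the molecules of the two sides, each as the data set optimised it on its own) on channel 1, 6.3 kcal/mol, is lower than that on channel 2, 32.6 kcal/mol.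

What remains is the charge distribution at the two transition states. The calculation finds C5 with a charge of 0.28 e at the transition state of channel 2, C9 with a charge of 0.18 e and C2 with a charge of 0.00 e. It finds C5 with a charge of 0.36 e at the transition state of channel 1 and C9 with a charge of 0.08 e. For the hydroxyl-bearing carbon, the charge on C1 at the transition state of channel 2, 0.04 e, is more negative than that at the transition state of channel 1, 0.18 e. Does the charge on C1 go along with the barrier here? In this pair the lower barrier in electronic energy at B3LYP-D3/TZVP in the gas phase goes with the more positive charge on C1 at the transition state.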